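I start with what the forecaster could see: two drawn molecules, the product, the list of bonds that change, the level and the medium. It could see no energy, no length and no bond order. I want to walk the same road and then check each stop.

The structures come before anything else. In the naming I will use, partner A is `C=CC[N:9]=[N+:3]=[N-:6]`, which bears N3, N6 and N9, and partner B is `[CH2:5]=[CH:4]N(C)C`, which bears C4 and C5. The whole reaction is `C=CC[N:9]=[N+:3]=[N-:6].CN(C)[CH:4]=[CH2:5]>>C=CC[N:9]1[N:3]=[N:6][CH2:5][C@H:4]1N(C)C`. Two new bonds are needed. N9-C4 forms. N6-C5 forms. N9 carries the allyl group, and N6 is the free end of the chain of three nitrogens. C4 carries the dimethylamino group, and C5 is a methylene end. The product holds a ring of five atoms.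

Now the forecaster's reasoning. The forecaster reasoned that the dimethylamino group would push electron density onto C5. It thought that N6 would be the end of the nitrogen chain that takes electrons best. The forecaster concluded that N6-C5 should be the shorter contact at the transition state, and that N9-C4 should still be the longer one. The forecaster argued that the donating alkene would close the frontier gap, so it expected a lower barrier than for a plain alkene. It expected both forming bonds to be long at the top of the climb. The forecaster judged that a polarised addition with a release of energy should have an early transition state.

I turn to the calculated geometry. I ask about the bond at the substituted carbon, and the optimised saddle point has N9-C4 measuring 2.44 Å at the transition state. On that distance, the forecast of 2.55 Å for N9-C4 is 0.11 Å longer than the calculated value and counts as a hit. Next I look at the methylene end, where I find N6-C5 measuring 1.95 Å. The forecast of 2.10 Å for N6-C5 is 0.15 Å longer than the calculated value and counts as a hit.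

How far have the bonds come? I need a convention here: by bond order is meant the Wiberg bond order in the IAO basis, by charge the IAO charge, at B3LYP-D3(BJ)/def2-SVP. With that fixed, N6-C5 has covered 49% of the way to its product bond order at the transition state, and N9-C4 has covered 19% of the way to its product bond order. I also note that the two forming bonds have made 34% of their change in bond order on average. As to where the saddle point lies on the path, the blind forecast that the transition state would be early holds: the saddle point is early.

What does each partner pay, and what do they get back? I fix the convention for the energies once: what follows is electronic energy at ωB97M-V/def2-TZVP on geometries from B3LYP-D3(BJ)/def2-SVP in the gas phase wherever nothing else is named, with each barrier counted from the complex of the two partners. Bending the nitrogen chain takes 26.4 kcal/mol of electronic energy to distort partner A into its transition-state shape at B3LYP-D3(BJ)/def2-SVP in the gas phase. The alkene needs 6.6 kcal/mol of electronic energy to distort partner B into its transition-state shape at B3LYP-D3(BJ)/def2-SVP in the gas phase. Against these stands an electronic interaction energy of -23.8 kcal/mol between the two distorted partners at the transition state at B3LYP-D3(BJ)/def2-SVP in the gas phase.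

Only the height is left. The calculation gives a barrier of 18.4 kcal/mol in electronic energy above the complex of the two partners at ωB97M-V/def2-TZVP//B3LYP-D3(BJ)/def2-SVP in the gas phase. For this height, the blind forecast of 15.0 kcal/mol for the barrier in electronic energy above the complex of the two partners at ωB97M-V/def2-TZVP//B3LYP-D3(BJ)/def2-SVP in the gas phase lies 3.4 kcal/mol under the calculated value.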